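The substrate `C[C:7]1(C)NC(N)[C:4]1=O` is a four-membered ring made of a nitrogen atom and three carbon atoms. C4 is the ring's carbonyl carbon. On one side it is joined to C7, which carries two methyl groups and the ring nitrogen; on the other side it is joined to a carbon that bears an amino group and is itself bonded to the same ring nitrogen. The partner is water, `[OH2:1]`, with its oxygen O1 and one of its hydrogens, H1, taking part. In the product `C[CH:7](C)NC(N)[C:4](=O)[OH:1]` the ring is open, C4 belongs to a carboxylic acid group, and C7 carries a hydrogen. Read off the drawings, two bonds form and two break: C4-O1 forms, C7-H1 forms, O1-H1 breaks, and C7-C4 breaks. The reacting atoms C4, O1, H1 and C7 make up a ring of four atoms at the transition state.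

From the structures alone, the forecaster reasoned that the water oxygen should attack the carbonyl carbon as the opening event. It reasoned that the ring bond to C7 would weaken only once this addition had gone some way. The forecaster judged carbon to be a poor acceptor for a proton, so the delivery of H1 to C7 was expected to come at the end. The forecaster therefore pictured a path in two stages under a single barrier, with addition expected ahead of cleavage and proton delivery. The transition state was expected to be late, since the forecaster thought the heavy reorganisation would fall near the product side. For the height of the barrier, the forecaster argued that opening the small ring should ease the cleavage, while a four-centre addition of water with a proton going to carbon should remain costly.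

Two conventions are needed for what comes next: barriers are counted from the complex of the two partners; unless something else is named they are given in electronic energy, in the gas phase, at B3LYP-D3(BJ)/def2-SVP. In addition, charges are IAO charges and bond orders are Wiberg bond orders in the IAO basis.

The place to look on the path is the top of the profile, where all four changing bonds can be inspected at once: at 63% of the stretch of the path in which the bonds change the electronic energy at B3LYP-D3(BJ)/def2-SVP in the gas phase is 55.9 kcal/mol above the complex of the two partners, with C7-H1 at 1.61 Å (bond order 0.25), C4-O1 at 1.67 Å (0.58), O1-H1 at 1.13 Å (0.51), C7-C4 at 2.14 Å (0.31). This is the saddle point, and the climb to it is a barrier of 55.9 kcal/mol in electronic energy above the complex of the two partners at B3LYP-D3(BJ)/def2-SVP in the gas phase. On the same geometries, the second treatment yields a barrier of 61.7 kcal/mol in electronic energy above the complex of the two partners at ωB97M-V/def2-TZVP//B3LYP-D3(BJ)/def2-SVP in the gas phase. As to the height, the blind forecast of 45.0 kcal/mol for the barrier in electronic energy above the complex of the two partners at B3LYP-D3(BJ)/def2-SVP in the gas phase was 10.9 kcal/mol too low.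

Where this point stands between the two ends is a separate matter: the blind forecast that the transition state would be late does not hold: judged by how far the bond changes have come, the transition state is central.

What remains to be inspected is the product end of the stretch, where the acid group and the new bond at C7 can be examined: at 98% of the stretch of the path in which the bonds change the electronic energy at B3LYP-D3(BJ)/def2-SVP in the gas phase is 2.1 kcal/mol below the complex of the two partners, with C7-H1 at 1.06 Å (bond order 0.86), C4-O1 at 1.41 Å (1.01), O1-H1 at 1.81 Å (0.02), C7-C4 at 2.39 Å (0.02).

The two bonds to H1 can be followed over the whole stretch, and along the path O1-H1 and C7-H1 change together. Concerning the number of stages, the blind forecast that the path would run in two stages does not hold: along the path the bonds change in one stage. The forecast that C4-O1 would change before C7-H1 along the path has the numbers leaning in its favour: at the saddle point they put C4-O1 ahead, though not by enough on every measure for a firm call.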